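Notes to self on one saddle point, and on how many numbers can be called its barrier.

Start with who sits where in `C/[N+:8]([O-:2])=[CH:6]/C1CC1.C/[CH:4]=[CH:7]/C=O>>C[N:8]1[O:2][C@H:4](C)[C@@H:7](C=O)[C@@H:6]1C1CC1`. In the first molecule, N8 carries a methyl group and the formal positive charge, O2 is bonded to N8 and carries the formal negative charge, and C6 is double-bonded to N8 and bears a cyclopropyl group and a hydrogen. In the second molecule, C4 and C7 share the double bond: C4 bears a methyl group and C7 bears the formyl group.

As drawn, from left to right, this step is a 1,3-dipolar cycloaddition of a nitrone to an alkene.

Two new bonds are drawn, C6-C7 and O2-C4. In the drawing, C6-N8 drops to a single bond and C7-C4 drops to a single bond. N8, O2, C4, C7 and C6 make up a ring of five atoms in the product. The saddle point is endo, with the formyl group as reference, and s-cis.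

How high is its barrier? Which kind of energy does that figure use, and from which starting point is it counted?

To fix the convention, what follows is electronic energy at ωB97M-V/def2-TZVP on geometries from B3LYP-D3(BJ)/def2-SVP in the gas phase, with each barrier counted from the separated molecules, wherever nothing else is named. On that footing the calculation puts the step at a barrier that comes to 6.4 kcal/mol above the separated molecules, in electronic energy at ωB97M-V/def2-TZVP//B3LYP-D3(BJ)/def2-SVP in the gas phase.

Now the kinds of energy, one at a time. Zero-point energy is the vibrational energy that a molecule keeps even at absolute zero. With that term included, the step has a barrier that comes to 8.2 kcal/mol above the separated molecules, in electronic energy with zero-point energy at ωB97M-V/def2-TZVP//B3LYP-D3(BJ)/def2-SVP in the gas phase. Enthalpy is next, and the computed step shows a barrier that comes to 7.4 kcal/mol above the separated molecules, in enthalpy at ωB97M-V/def2-TZVP//B3LYP-D3(BJ)/def2-SVP in the gas phase. Free energy comes after that, with a barrier that comes to 22.1 kcal/mol above the separated molecules, in free energy (harmonic, 1 atm) at ωB97M-V/def2-TZVP//B3LYP-D3(BJ)/def2-SVP in the gas phase. Then the treatment of low modes, which gives a barrier that comes to 22.1 kcal/mol above the separated molecules, in free energy (low modes after Grimme, 1 atm) at ωB97M-V/def2-TZVP//B3LYP-D3(BJ)/def2-SVP in the gas phase.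

Then the standard state. The harmonic treatment now has a barrier that comes to 20.2 kcal/mol above the separated molecules, in free energy (harmonic, 1 M) at ωB97M-V/def2-TZVP//B3LYP-D3(BJ)/def2-SVP in the gas phase. Treating the low modes as well leaves a barrier that comes to 20.3 kcal/mol above the separated molecules, in free energy (low modes after Grimme, 1 M) at ωB97M-V/def2-TZVP//B3LYP-D3(BJ)/def2-SVP in the gas phase.

Now the other starting point. The two partners also form a complex, and the same saddle point stands at a barrier that comes to 13.5 kcal/mol above the complex of the two partners, in electronic energy at ωB97M-V/def2-TZVP//B3LYP-D3(BJ)/def2-SVP in the gas phase. In free energy, this zero yields a barrier that comes to 15.8 kcal/mol above the complex of the two partners, in free energy (low modes after Grimme, 1 M) at ωB97M-V/def2-TZVP//B3LYP-D3(BJ)/def2-SVP in the gas phase.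

How far apart do the two zeros lie? Counted from the complex of the two partners the barrier in electronic energy at B3LYP-D3(BJ)/def2-SVP in the gas phase is 10.6 kcal/mol higher than counted from the separated molecules. One caution: in a basis of this size each partner borrows the other's basis functions once the two are close, which lowers the complex and the transition state by a few kcal/mol against the separated molecules (basis-set superposition).

Last, where the step leads. The path ends with a reaction energy that comes to -22.3 kcal/mol between the minima at the two ends of the path, in electronic energy at ωB97M-V/def2-TZVP//B3LYP-D3(BJ)/def2-SVP in the gas phase. It also shows a reaction energy that comes to -13.7 kcal/mol between the minima at the two ends of the path, in electronic energy at B3LYP-D3(BJ)/def2-SVP in the gas phase.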